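`COC(=O)O[C:5]1=[CH:2][C@H:1](c2ccccc2)[N:6]=[N:4][CH2:3]1>>COC(=O)O[C:5](/[CH:2]=[CH:1]\c1ccccc1)=[CH2:3].[N:6]#[N:4]`

`O=C[C:5]1=[CH:2][C@H:1](c2ccccc2)[N:6]=[N:4][CH2:3]1>>O=C[C:5](/[CH:2]=[CH:1]\c1ccccc1)=[CH2:3].[N:6]#[N:4]`

Read from left to right, both reactions drawn here are of one class: each is a retro-Diels-Alder loss of dinitrogen from a 3,6-dihydropyridazine to a diene.

Same in both, the methoxycarbonyloxy member and the formyl member: a six-membered ring holding two adjacent nitrogens and one carbon-carbon double bond, with a phenyl group on a stereocentre. Going round the ring: C1 carries the phenyl group and one hydrogen and is bonded to N6; N6 is double-bonded to N4; N4 is bonded to the methylene carbon C3; C3 is bonded to C5; C5 is double-bonded to C2; and C2, with one hydrogen, closes the ring at C1. Two bonds break, C1-N6 and C3-N4, and the drawing has no bond forming between atoms that were unbonded. Comparing the two sides as drawn, C1-C2 rises to a double bond, C5-C3 rises to a double bond, C2-C5 drops to a single bond, and N4-N6 goes from a double bond to a triple bond.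

The one change sits on C5: the methoxycarbonyloxy member has the methoxycarbonyloxy group there, attached through an oxygen, and the formyl member has the formyl group, attached through its carbon. No bond to C5 breaks. C5 is the direct neighbour of C3, one end of a breaking bond, and C2 lies between C5 and C1, one end of the other breaking bond.

Each member gives two products. One is dinitrogen, made of N4 and N6. The other is an open-chain diene running from the methylene end C3 through C5 and C2 to C1; C5 carries the changed group and C1 the phenyl group, with C5 and the phenyl group drawn cis across C1-C2.

Both kinds of energy rest on the geometries computed at B3LYP-D3(BJ)/def2-SVP, and the harmonic frequencies are computed there too; no lower barrier is named where the two lie within 1.0 kcal/mol; both members' barriers are counted from the reactant at its lowest located minimum; the level B3LYP-D3(BJ)/def2-SVP and the gas phase apply to every barrier here; zero-point-corrected means that the zero-point energy of the harmonic vibrations is added to the electronic energy. The barriers in electronic energy are 9.9 kcal/mol for the methoxycarbonyloxy member and 7.0 kcal/mol for the formyl member; the formyl member's is the lower by 2.9 kcal/mol. For the methoxycarbonyloxy member the barrier in the zero-point-corrected energy is 7.9 kcal/mol, for the formyl member it is 5.2 kcal/mol: the formyl member has the lower barrier, by 2.7 kcal/mol. Between electronic energy and the zero-point-corrected energy the two barriers move by -2.0 kcal/mol (the methoxycarbonyloxy member) and -1.8 kcal/mol (the formyl member); the gap, the formyl member's barrier less the methoxycarbonyloxy member's, goes from -2.9 kcal/mol to -2.7 kcal/mol: a move of 0.2 kcal/mol. Among 315 counted pairs that 253 reactions of the class form, the sizes of the moves have these medians: 1.8 kcal/mol for a barrier, 0.1 kcal/mol for a gap; for eight of ten gaps the move is 0.3 kcal/mol or less; of the 144 pairs whose gap is called in electronic energy, the order in the zero-point-corrected energy is the same in 131, the reverse in none and too close to call in 13; this pair is among those counted. If a further pair of this class is in question, the gap in electronic energy carries over to the zero-point-corrected energy as it is, within 0.3 kcal/mol in eight cases of ten; a barrier by itself moves by 1.8 kcal/mol in the median, at least twice as far as a gap (0.1 kcal/mol); these numbers are on the change of the kind of energy alone, not on how true the harmonic treatment is. With 0.2 kcal/mol, the move of this pair's gap lies within the allowance of 0.3 kcal/mol; and the order stands: the lower barrier is the formyl member's in electronic energy and in the zero-point-corrected energy.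

How often such an estimate holds was counted on some computed cases of the class; for further cases it may hold less often.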